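I start from the drawing: `c1ccc([C:7]#[N+:6][S-:9])cc1.C1CC1[CH:3]=[CH2:2]>>c1ccc([C:7]2=[N:6][S:9][C@@H:3](C3CC3)[CH2:2]2)cc1`. C7 carries a phenyl ring and has a triple bond to N6. N6 holds a formal plus charge and S9 a formal minus charge, and S9 ends the chain. That gives me a three-atom chain with C7 at one end and S9 at the other. On the other molecule, C3 carries a cyclopropyl group and one hydrogen, and C2 is a plain methylene end. Those are the groups next to the reacting atoms.

Now the bonds. Each end of the chain takes one carbon of the double bond: C7 takes C2, S9 takes C3. C7-C2 forms. S9-C3 forms. C2-C3 drops to a single bond. C7-N6 is drawn triple on the left and double on the right. The product holds a five-membered ring of C7, N6, S9, C3 and C2, with the phenyl ring and the cyclopropyl group as its substituents. I commit to that reading and move on.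

The step drawn here, read from left to right, is a 1,3-dipolar cycloaddition of a nitrile sulfide to an alkene.

Next, the geometry. The saddle point and the minima on both sides were optimised at B3LYP-D3(BJ)/def2-SVP. Two other levels come as single points on those structures: M06-2X/6-31G(d) and PBE0-D3(BJ)/def2-SVP. What does each of them do to the barrier? How high is the barrier at each level? And what reaction energy belongs to each? I take these questions in that order.

Energies are given in electronic energy at B3LYP-D3(BJ)/def2-SVP in the gas phase and a barrier is counted from the separated molecules, unless something else is named.

I begin with the shifts, one level at a time. With B3LYP-D3(BJ)/def2-SVP as the reference, M06-2X/6-31G(d)//B3LYP-D3(BJ)/def2-SVP gives a barrier, counted from the separated molecules, that is 4.3 kcal/mol higher, in electronic energy in the gas phase. Now the remaining level. With B3LYP-D3(BJ)/def2-SVP as the reference, PBE0-D3(BJ)/def2-SVP//B3LYP-D3(BJ)/def2-SVP moves the barrier, counted from the separated molecules, by no more than 0.5 kcal/mol, in electronic energy in the gas phase: the two values count as about the same.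

With the shifts in hand, I turn to the barriers themselves. In the calculation, the barrier in electronic energy above the separated molecules in the gas phase, always with the saddle point and the minima on both sides as optimised at B3LYP-D3(BJ)/def2-SVP, comes to 4.6 kcal/mol at B3LYP-D3(BJ)/def2-SVP, 8.9 kcal/mol at M06-2X/6-31G(d) and 4.1 kcal/mol at PBE0-D3(BJ)/def2-SVP.

One question is left: the two ends of the step. The left side holds two separate molecules and the right side holds one. I start again from the geometry's own level, which gives a -44.3 kcal/mol reaction energy in electronic energy between the separate, relaxed molecules of the two sides at B3LYP-D3(BJ)/def2-SVP in the gas phase. The next level in my order brings a -49.6 kcal/mol reaction energy in electronic energy between the separate, relaxed molecules of the two sides at M06-2X/6-31G(d)//B3LYP-D3(BJ)/def2-SVP in the gas phase. The remaining level brings a -53.8 kcal/mol reaction energy in electronic energy between the separate, relaxed molecules of the two sides at PBE0-D3(BJ)/def2-SVP//B3LYP-D3(BJ)/def2-SVP in the gas phase.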